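`O=[C:4]=[C:3](Cl)Cl.COC(OC)[C:9]#[C:6]C(F)(F)F`

The labels C3, C4, C6 and C9 mark the ends of the two bonds to be made in `O=[C:4]=[C:3](Cl)Cl.COC(OC)[C:9]#[C:6]C(F)(F)F>>COC(OC)[C:9]1=[C:6](C(F)(F)F)[C:4](=O)[C:3]1(Cl)Cl`. The step drawn here, read from left to right, is a [2+2] cycloaddition of a ketene with an alkyne to a cyclobutenone. The ketene is dichloroketene: C4 is the carbon bonded to oxygen, and C3 is its neighbour, carrying two chlorine atoms. In the alkyne, C6 and C9 are the triple-bonded carbons. C6 carries a trifluoromethyl group, and C9 carries a carbon with one hydrogen and two methoxy groups, an acetal of an aldehyde. None of the four labelled atoms has a hydrogen on it. C3-C9 forms between the chlorine-bearing carbon and the acetal end of the alkyne. C4-C6 forms between the carbonyl carbon and the end with the trifluoromethyl group. C3-C4, a double bond in the ketene, drops to a single bond. C6-C9, a triple bond in the alkyne, drops to a double bond. The product has a four-membered ring with its atoms in the sequence C3, C4, C6, C9. C3 there has four neighbours, two chlorine atoms and two ring carbons, and C4 has three, its oxygen and two ring carbons. The level is B3LYP-D3(BJ)/def2-SVP throughout, and the kind of energy is electronic; the geometries are those optimised in the gas phase, and a solvent model enters by single-point energies on them; each barrier stands above the separated molecules. From the gas phase to a conductor-like polarizable continuum model of acetonitrile this step's barrier goes from 11.6 kcal/mol to 10.2 kcal/mol; that makes a shift of -1.4 kcal/mol. Taking the 99 counted steps of the class together, the median shift of the barrier is -1.7 kcal/mol; eight of ten lie between -3.1 kcal/mol and -0.4 kcal/mol; this step, itself counted, lies within that span. Where a further step of this class comes in, the barrier in the gas phase less 1.7 kcal/mol serves as the estimate of the one in the conductor-like model of acetonitrile, plus or minus 1.4 kcal/mol, the span's greatest distance from the median; the margin is as wide as the shift scatters in the class and says nothing of a model's accuracy; more than half of the median shift is margin here (1.4 kcal/mol of 1.7 kcal/mol): the direction carries to a further step, the size much less so. For the step at hand, 11.6 kcal/mol less 1.7 kcal/mol gives 9.9 kcal/mol; the calculation in the conductor-like model of acetonitrile gives 10.2 kcal/mol, and that leaves 0.3 kcal/mol, inside the margin; with nothing taken off the gap would be 1.4 kcal/mol.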